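`CO[C:3]([O:6][CH2:1][C:9](O[Si](C)(C)C)=[CH2:7])=[S:8]`

Start with the ring of six reacting atoms, which you can trace as S8, C3, O6, C1, C9 and C7 in the reaction as drawn: `CO[C:3]([O:6][CH2:1][C:9](O[Si](C)(C)C)=[CH2:7])=[S:8]>>CO[C:3](=[O:6])[S:8][CH2:7][C:9](O[Si](C)(C)C)=[CH2:1]`. The step drawn here, read from left to right, is a [3,3] rearrangement of an O-allylic thiono compound to the S-allylic thiolo compound, drawn as one step. What do you have on the reactant side? One molecule, `[CH2:7]=[C:9]([CH2:1][O:6][C:3](=[S:8])OC)O[Si](C)(C)C`, in which C3 carries a double bond to S8 and a single bond to O6, O6 is bonded to the methylene carbon C1, and C9 carries a double bond to the terminal methylene carbon C7. And on the product side? Again one molecule, `[CH2:1]=[C:9]([CH2:7][S:8][C:3](=[O:6])OC)O[Si](C)(C)C`, an isomer of the reactant, in which sulfur now bears the chain. Which bond is new? S8-C7 forms, and C7 becomes the methylene carbon on sulfur. Which bond is gone? O6-C1 breaks, and C1 becomes the terminal methylene carbon. What happens to the bonds between those two? C3-O6 rises to a double bond, and S8-C3 drops to a single bond. On the carbon side of the ring, C1-C9 rises to a double bond, and C9-C7 drops to a single bond. What else sits on the reacting atoms? C3 bears a methoxy group, and C9 bears a trimethylsilyloxy group. At the transition state, you find the six atoms in a chair. In this class one molecule becomes another; both reaction energies are differences between the reactant and the product, each at its lowest located minimum, product side less reactant side; a single level serves throughout, B3LYP-D3(BJ)/def2-SVP in the gas phase, for geometries and harmonic frequencies too. A correction of -0.8 kcal/mol leads from this step's reaction energy of -16.6 kcal/mol in electronic energy to -17.4 kcal/mol with zero-point energy. Zero-point energy is what vibrations hold even at absolute zero; the number of molecules stays the same, so no free motion is traded for vibration: the correction comes from vibrations that have grown stiffer or softer. For the 14,077 computed steps of whatever class in which one molecule becomes another, the largest with 26 non-hydrogen atoms, the median of the corrections is 0.0 kcal/mol and four in five fall between -0.9 kcal/mol and +1.8 kcal/mol; for any such step of a class not counted here the electronic reaction energy stands as the estimate; margin 1.8 kcal/mol. In this class by itself 344 steps are counted: a median correction of -0.8 kcal/mol, with four in five from -1.0 kcal/mol to -0.7 kcal/mol; this step's own correction lies inside that range. The finer rule puts the reaction energy with zero-point energy of a further step of the class at its electronic reaction energy less 0.8 kcal/mol, margin 0.2 kcal/mol, as far as that range reaches from the median; the margins told here describe the correction's spread, not the reaction energy's accuracy. This step by the coarser rule: -16.6 kcal/mol unchanged, against -17.4 kcal/mol from the calculation, a gap of 0.8 kcal/mol, inside that rule's margin of 1.8 kcal/mol. The class's rule on this step: -16.6 kcal/mol less 0.8 kcal/mol gives -17.4 kcal/mol, which is the computed value to the tenth; here the class's rule comes nearer.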